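`O=C(C(F)(F)F)[C:3]1=[CH:2][CH2:4][N:7]=[N:8][CH2:6]1`

C3 bears a ketone carbonyl whose other substituent is a trifluoromethyl group; C6, next to it, is a methylene carbon bonded to N8; and C4, the second methylene carbon, is bonded to N7 and to C2, which carries one hydrogen. The step as drawn is `O=C(C(F)(F)F)[C:3]1=[CH:2][CH2:4][N:7]=[N:8][CH2:6]1>>O=C(C(F)(F)F)[C:3]([CH:2]=[CH2:4])=[CH2:6].[N:7]#[N:8]`. As drawn, from left to right, this step is a retro-Diels-Alder loss of dinitrogen from a 3,6-dihydropyridazine to a diene. The reactant is a single six-membered ring of four carbon atoms and two nitrogen atoms, with one double bond between the two nitrogens and another between C2 and C3. The product side holds two separate molecules: the open-chain diene `[CH2:4]=[CH:2][C:3](=[CH2:6])C(=O)C(F)(F)F` and dinitrogen, `[N:7]#[N:8]`. C4-N7 and C6-N8 break, which opens the ring at two places, and the two nitrogen atoms leave as one molecule. No pair of atoms is newly joined on the product side. C2-C3 drops to a single bond, while C2-C4 and C3-C6 each rises to a double bond. N7-N8, a double bond in the reactant, is the triple bond of dinitrogen. In the diene, C4 and C6 are the two methylene ends, and C2 and C3 are the inner carbons. All energies are electronic energies in the gas phase; a reaction energy is the difference between the separate, relaxed molecules of the two sides; only the level of the energy changes: the geometries are those of B3LYP-D3(BJ)/def2-SVP. The reaction energy of this step is -30.2 kcal/mol at B3LYP/def2-SVP, -26.3 kcal/mol at B3LYP-D3(BJ)/def2-SVP: the reaction energy shifts by +3.9 kcal/mol. In this class, with 345 steps counted, shifts run from +3.3 kcal/mol to +5.6 kcal/mol in eight cases of ten, with a median of +3.9 kcal/mol; among those counted, this step lies inside that span. On a further step of the class, the class's rule gives its reaction energy at B3LYP-D3(BJ)/def2-SVP as the one at B3LYP/def2-SVP plus 3.9 kcal/mol, allowing 1.7 kcal/mol, that span's farthest reach from its median; what the margin covers is the shift's spread among the counted steps, not the error of either level. Worked on this step, -30.2 kcal/mol plus 3.9 kcal/mol makes -26.3 kcal/mol: the value at B3LYP-D3(BJ)/def2-SVP, to the tenth. With the geometries unchanged, a better level, ωB97M-V/def2-TZVP, gives this step a reaction energy of -32.7 kcal/mol.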